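`COC(OC)[C:8]1=[CH:3][CH:2]=[CH:7][C@@H:9]1[B:6](C)C>>COC(OC)[C:8]1=[CH:9][C@@H:7]([B:6](C)C)[CH:2]=[CH:3]1` is the dimethoxymethyl member, `C[B:6](C)[C@H:9]1[CH:7]=[CH:2][CH:3]=[C:8]1Br>>C[B:6](C)[C@@H:7]1[CH:9]=[C:8](Br)[CH:3]=[CH:2]1` the bromo member. Each of the two reactions drawn here, read from left to right, is a [1,5]-sigmatropic shift of a boryl group around a cyclopentadiene ring.

One swap separates the two: C8 carries a dimethoxymethyl group in the dimethoxymethyl member and a bromine atom in the bromo member. The rest of the drawings is identical. Each reactant is a cyclopentadiene, a ring of five carbons with one saturated position. That position is C9, which holds a hydrogen and the boron B6, and B6 carries two methyl groups. The ring double bonds are C3-C8 and C2-C7. Both members do the same thing: B6-C9 breaks and B6-C7 forms, C7 being the other ring neighbour of C9. In the same step C9-C8 rises to a double bond, and so does C2-C3. C7-C2 drops to a single bond, as does C3-C8. Note on position: the changed group sits on C8, an atom that makes and breaks no bond to boron. C8 is bonded directly to C9, the carbon that gives up boron, and C9 is the one atom between C8 and C7. The products are again cyclopentadienes, with C7 now the saturated position holding a hydrogen and the dimethylboryl group, and the changed group still on C8.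

The kind of energy and the level stay the same throughout: electronic energy, at B3LYP-D3(BJ)/def2-SVP; gaps of 1.0 kcal/mol or less are left uncalled; for either member a barrier is the height above the reactant at its lowest located minimum; the geometries come from the gas phase for both media. In the gas phase the calculation gives 6.3 kcal/mol for the dimethoxymethyl member and 4.7 kcal/mol for the bromo member; between the two lies a gap of 1.6 kcal/mol, the bromo member being the lower. The barriers in a conductor-like polarizable continuum model of acetonitrile are 6.8 kcal/mol for the dimethoxymethyl member and 4.8 kcal/mol for the bromo member; between the two lies a gap of 2.0 kcal/mol, the bromo member being the lower. From the gas phase to the conductor-like model of acetonitrile the dimethoxymethyl member's barrier moves by +0.5 kcal/mol and the bromo member's by +0.1 kcal/mol; the gap between the two, counted as the bromo member's barrier less the dimethoxymethyl member's, changes from -1.6 kcal/mol to -2.0 kcal/mol, by 0.4 kcal/mol. Across 71 counted pairs of 53 reactions in this class, barriers move by 0.1 kcal/mol in the median, gaps by 0.2 kcal/mol, each taken without its sign; in eight of ten pairs the gap moves by 0.9 kcal/mol at most; counted over the 45 pairs whose gap is called in the gas phase: the same order in the conductor-like model of acetonitrile in 30, the other order in none, too close to call in 15; this pair is one of those counted. If a further pair of this class is in question, the estimate of the gap in the conductor-like model of acetonitrile is the gap in the gas phase, to within 0.9 kcal/mol in eight cases of ten; the barriers themselves move no further in this class: 0.1 kcal/mol in the median against 0.2 kcal/mol; how true the continuum model is lies outside these numbers. This pair's gap moves by 0.4 kcal/mol, within the allowance of 0.9 kcal/mol; the pair's order holds: the bromo member has the lower barrier in the gas phase and in the conductor-like model of acetonitrile.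

How often such an estimate holds was counted on some computed cases of the class; for further cases it may hold less often.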